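`O=[N+]([O-])c1cccc([C:7]#[N+:1][O-:9])c1.CC/[CH:2]=[CH:5]/C=O`

The ring of five reacting atoms at the saddle point, C7, N1, O9, C2 and C5, belongs to this reaction: `O=[N+]([O-])c1cccc([C:7]#[N+:1][O-:9])c1.CC/[CH:2]=[CH:5]/C=O>>CC[C@H:2]1[O:9][N:1]=[C:7](c2cccc([N+](=O)[O-])c2)[C@@H:5]1C=O`. The step drawn here, read from left to right, is a 1,3-dipolar cycloaddition of a nitrile oxide to an alkene.

Notes to self, starting with the two molecules. One of them, `O=[N+]([O-])c1cccc([C:7]#[N+:1][O-:9])c1`, is a benzene ring with two substituents standing meta to each other: a nitro group and the nitrile oxide group. That group is a chain of three atoms. C7 is attached to the benzene ring and joined to N1 by a triple bond; N1 carries a formal plus charge and bears O9, which carries a formal minus charge and has no other neighbour. The nitro group and the benzene ring are untouched in the step as drawn.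

The other molecule, `CC/[CH:2]=[CH:5]/C=O`, is an open chain with the carbon-carbon double bond C5-C2. C2 bears an ethyl group and one hydrogen. C5 bears a formyl group and one hydrogen. The ethyl and formyl groups are drawn trans across the double bond, and the formyl group keeps its carbon-oxygen double bond in the product.

Now the changes, end by end. C7-C5 forms: the nitrile oxide carbon joins the alkene carbon that bears the formyl group. O9-C2 forms: the oxygen joins the alkene carbon that bears the ethyl group. Two bonds form, and none is drawn as breaking. C7-N1, drawn triple in the reactant, is a double bond in the product. C5-C2 drops to a single bond. N1-O9 is drawn single on both sides, and the formal charges on N1 and O9 are gone in the drawn product.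

The product is a five-membered ring of O9, N1, C7, C5 and C2, with the nitro-bearing benzene ring on C7, the formyl group on C5 and the ethyl group on C2; C5 and C2 are now stereocentres, each drawn with a defined configuration.

In this class two molecules meet at the saddle point; level, geometries and harmonic frequencies: B3LYP-D3(BJ)/def2-SVP; ideal gases, 298.15 K, 1 atm each; barriers count from the separated molecules. Added here are the changes in zero-point energy and thermal enthalpy and the entropy term, which is minus the temperature times the change in entropy. This reaction's barrier: 5.7 kcal/mol in electronic energy, 19.5 kcal/mol in free energy; the correction is +13.8 kcal/mol. By itself the entropy term is +13.6 kcal/mol: two molecules that moved freely are one unit at the saddle point, and that motion is now vibration. 1,460 reactions counted for the class: a median correction of +13.2 kcal/mol, four in five between +11.6 kcal/mol and +14.5 kcal/mol; here it lies inside that range. For a further reaction of the class: its electronic barrier plus 13.2 kcal/mol, margin 1.6 kcal/mol: enough in at least four of five counted reactions. 5.7 kcal/mol plus 13.2 kcal/mol makes 18.9 kcal/mol; computed: 19.5 kcal/mol; the gap, 0.6 kcal/mol, lies inside the margin.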